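Let us put `O=C[c:8]1o[n:4][c:1](O)[cH:3]1` on the board and read what sits where. It is a five-membered ring holding one oxygen and one nitrogen next to each other. C8 is bonded to the ring oxygen and carries the formyl group. N4 is the other neighbour of that oxygen. C1 is bonded to N4 and bears the hydroxy group, and C3, with its single hydrogen, links C1 to C8. The product is `O=C[C:8]12O[N:4]1[C:1](O)=[CH:3]2`. Comparing the two drawings, no bond is cut, and C8-N4 forms across the ring oxygen. That gives a three-membered ring of carbon, nitrogen and oxygen, sharing an edge with a four-membered ring. In the drawn product the double bond lies between C1 and C3, next to the hydroxy group.

What would we say with only these drawings in front of us? The forecaster reasoned that the flat, delocalised ring would give up all its delocalisation. It reasoned that two small fused rings would be a poor return for this, one of them with a weak nitrogen-oxygen link. The forecaster thought that the formyl group should support the planar reactant through conjugation and should give nothing back once C8 is pyramidal. The product was therefore expected to lie high above the reactant, and the barrier was expected to lie beyond that. The forecaster argued that the distortion at C8 would have to be largely done before the new bond could close, so the transition state should look like the bicyclic product and come late. With one bond to make and none to cut, the forecaster pictured no resting place on the way, so the path should run in one stage.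

Now we walk the computed path. Two conventions go on the board: by bond order is meant the Wiberg bond order in the IAO basis, and what follows is electronic energy at B3LYP-D3(BJ)/def2-SVP in the gas phase wherever nothing else is named, with each barrier counted from the minimum at the reactant end of the path.

We keep our eyes on the gap between C8 and N4, the only place where a new link appears in the drawing. At the top of the profile, 17% into the stretch of the path in which the bonds change, the electronic energy at B3LYP-D3(BJ)/def2-SVP in the gas phase stands at 99.1 kcal/mol above the minimum at the reactant end of the path; C8-N4 is 1.88 Å long (bond order 0.39). For the location of the saddle point, the transition state lies at 17% of the stretch of the path in which the bonds change. The blind forecast that the transition state would be late does not hold: judged by how far the bond changes have come, the transition state is early.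

How high is the climb? The calculation gives a 99.1 kcal/mol barrier in electronic energy above the minimum at the reactant end of the path at B3LYP-D3(BJ)/def2-SVP in the gas phase. A single-point energy on the same geometries yields a 94.7 kcal/mol barrier in electronic energy above the minimum at the reactant end of the path at ωB97M-V/def2-TZVP//B3LYP-D3(BJ)/def2-SVP in the gas phase. On the height, the blind forecast of 55.0 kcal/mol for the barrier in electronic energy above the minimum at the reactant end of the path at B3LYP-D3(BJ)/def2-SVP in the gas phase was 44.1 kcal/mol too low.

From the summit we follow the same pair of atoms toward the bicyclic end and ask where they stand shortly before the changes are finished. There, 89% into the stretch of the path in which the bonds change, the electronic energy at B3LYP-D3(BJ)/def2-SVP in the gas phase stands at 82.7 kcal/mol above the minimum at the reactant end of the path; C8-N4 is 1.57 Å long (bond order 0.84).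

One question is left for the board, namely how the bond changes are spread over the path. Regarding that shape, the blind forecast that the path would run in one stage holds: along the path the bonds change in one stage.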